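I start with what is drawn. The dipole is `[O-:3][N+:5]#[C:2]C(F)(F)F`: C2 carries the trifluoromethyl group, N5 sits in the middle, O3 ends the chain with the negative formal charge. The partner is `C[C:6]1=[CH:9]C1`, a three-membered ring whose double bond joins C6 and C9. C6 bears the methyl group. C9 bears a hydrogen. In `C[C@:6]12C[C@H:9]1[O:3][N:5]=[C:2]2C(F)(F)F` C2-C6 forms and O3-C9 forms, C6-C9 drops to a single bond, and C2-N5 drops from a triple to a double bond. The reacting atoms close a ring of five atoms at the saddle point. The three-membered ring stays.

How high is the climb, read from the structures alone? The forecaster reasoned that both bonds would close in one transition state. It reasoned that the trifluoromethyl group should make C2 electrophilic, and that the methyl group should make C6 the better donor end, though the latter is probably mistaken, as a methyl group usually makes the far carbon, here C9, the better donor. The forecaster judged the cyclopropene double bond to be the main factor, and it expected the release of its angle tension to push the barrier under that of an ordinary alkene. A small barrier was therefore expected. For the reaction energy the forecaster argued that two sigma bonds would replace two pi bonds, and that the tension released should add a further increment.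

Now I need a convention: barriers are counted from the separated molecules; unless something else is named they are given in electronic energy, in the gas phase, at ωB97M-V/def2-TZVP//B3LYP-D3(BJ)/def2-SVP. For this saddle point I get a barrier of 10.1 kcal/mol in electronic energy above the separated molecules at ωB97M-V/def2-TZVP//B3LYP-D3(BJ)/def2-SVP in the gas phase. On the height, the blind forecast of 6.0 kcal/mol for the barrier in electronic energy above the separated molecules at ωB97M-V/def2-TZVP//B3LYP-D3(BJ)/def2-SVP in the gas phase lies 4.1 kcal/mol under the calculated value. The overall change is a reaction energy in electronic energy between the separate, relaxed molecules of the two sides at ωB97M-V/def2-TZVP//B3LYP-D3(BJ)/def2-SVP in the gas phase that comes to -79.8 kcal/mol. The blind forecast of -66.0 kcal/mol for the reaction energy in electronic energy between the separate, relaxed molecules of the two sides at ωB97M-V/def2-TZVP//B3LYP-D3(BJ)/def2-SVP in the gas phase lies 13.8 kcal/mol over the calculated value.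

Next I change the kind of energy, one at a time. With zero-point energy, going from electronic energy to electronic energy with zero-point energy at B3LYP-D3(BJ)/def2-SVP in the gas phase moves the barrier, counted from the separated molecules, by 0.8 kcal/mol, which counts as about the same. For enthalpy, going from electronic energy to enthalpy at B3LYP-D3(BJ)/def2-SVP in the gas phase moves the barrier, counted from the separated molecules, by 0.3 kcal/mol, which counts as about the same. Then free energy: going from electronic energy to free energy (harmonic, 1 atm) at B3LYP-D3(BJ)/def2-SVP in the gas phase raises the barrier, counted from the separated molecules, by 14.1 kcal/mol. That leaves a barrier of 24.1 kcal/mol in free energy (harmonic, 1 atm) above the separated molecules at ωB97M-V/def2-TZVP//B3LYP-D3(BJ)/def2-SVP in the gas phase. The treatment after Grimme lets each vibration's entropy lie between that of a harmonic oscillator and that of a free rotor, closer to the rotor the softer the vibration, while zero-point energy and enthalpy stay harmonic. With it, going from electronic energy to free energy (low modes after Grimme, 1 atm) at B3LYP-D3(BJ)/def2-SVP in the gas phase raises the barrier, counted from the separated molecules, by 14.0 kcal/mol. Changing the standard state as well, I arrive at a barrier of 22.2 kcal/mol in free energy (low modes after Grimme, 1 M) above the separated molecules at ωB97M-V/def2-TZVP//B3LYP-D3(BJ)/def2-SVP in the gas phase.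

Now the level of theory: keeping the structures of the saddle point and of the minima on both sides as B3LYP-D3(BJ)/def2-SVP gave them, the barrier in electronic energy above the separated molecules in the gas phase is 5.6 kcal/mol at B3LYP-D3(BJ)/def2-SVP, 8.4 kcal/mol at B3LYP-D3(BJ)/def2-TZVP, 9.1 kcal/mol at ωB97X-D/def2-SVP and 10.1 kcal/mol at ωB97M-V/def2-TZVP. For the basis set alone, going from B3LYP-D3(BJ)/def2-SVP to B3LYP-D3(BJ)/def2-TZVP//B3LYP-D3(BJ)/def2-SVP, in electronic energy in the gas phase, raises the barrier, counted from the separated molecules, by 2.8 kcal/mol. For the functional alone, going from B3LYP-D3(BJ)/def2-SVP to ωB97X-D/def2-SVP//B3LYP-D3(BJ)/def2-SVP, in electronic energy in the gas phase, raises the barrier, counted from the separated molecules, by 3.4 kcal/mol.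

The media come at the end. In one model of toluene, going from the gas phase to a conductor-like polarizable continuum model of toluene at B3LYP-D3(BJ)/def2-SVP, in electronic energy, moves the barrier, counted from the separated molecules, by 0.6 kcal/mol, which counts as about the same. In the other, going from the gas phase to the SMD (solvation model based on density) continuum model of toluene at B3LYP-D3(BJ)/def2-SVP, in electronic energy, raises the barrier, counted from the separated molecules, by 1.7 kcal/mol. For acetonitrile, going from the gas phase to the SMD (solvation model based on density) continuum model of acetonitrile at B3LYP-D3(BJ)/def2-SVP, in electronic energy, raises the barrier, counted from the separated molecules, by 1.6 kcal/mol.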